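Question: how do the azide and the alkyne in `Clc1ccc([N:4]=[N+:1]=[N-:9])cc1.N#C[C:5]#[C:8]C#N>>N#C[c:5]1[n:4](-c2ccc(Cl)cc2)[n:1][n:9][c:8]1C#N` join, which bonds change, and how high is the barrier?

Answer: begin with the two structures. In the azide `Clc1ccc([N:4]=[N+:1]=[N-:9])cc1`, N4 carries a benzene ring, and that ring bears a chlorine atom para to N4. N1 is the central nitrogen of the azide, with a formal positive charge, and it stands between N4 and N9. N9 is the terminal nitrogen, with a formal negative charge. In the alkyne `N#C[C:5]#[C:8]C#N`, C5 and C8 are the two carbon atoms of the triple bond, and each of them bears one cyano group.

The product `N#C[c:5]1[n:4](-c2ccc(Cl)cc2)[n:1][n:9][c:8]1C#N` shows which new connections are needed. N4-C5 forms, and N9-C8 forms, so two new bonds join the two molecules. The product is a five-membered ring of three nitrogen atoms and two carbon atoms. In that ring, the cyano group on C5 stands next to N4, which still carries the chlorinated benzene ring, and the cyano group on C8 stands next to N9.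

As drawn, from left to right, this step is a 1,3-dipolar cycloaddition of an azide to an alkyne.

With the bonds named, the path can be followed from the reactant end. What follows is electronic energy at B3LYP-D3(BJ)/def2-SVP in the gas phase, with each barrier counted from the complex of the two partners, wherever nothing else is named. By bond order is meant the Wiberg bond order in the IAO basis, by charge the IAO charge.

Where does the transition state lie? The transition state is reached at 35% of the stretch of the path in which the bonds change.

The bonds to look at there are N4-C5 and N9-C8. Once 35% of the stretch of the path in which the bonds change lies behind, the electronic energy at B3LYP-D3(BJ)/def2-SVP in the gas phase has come to 17.9 kcal/mol above the complex of the two partners; N4-C5 measures 2.13 Å (bond order 0.29), N9-C8 measures 2.15 Å (0.30).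

How far along is each of these two bonds at that point? N4-C5 and N9-C8 are about equally far along at the transition state.

And how far have they come in bond order? The two forming bonds have made 23% of their change in bond order at the transition state, on average: by that measure (under 40% early, over 60% late) it is early; where it lies on the way, in per cent of the stretch, is another measure.

The height of this saddle point is the barrier of the step. The calculation gives a 17.9 kcal/mol barrier at B3LYP-D3(BJ)/def2-SVP in the gas phase, in electronic energy, above the complex of the two partners. Beside it stands a 19.9 kcal/mol barrier at ωB97M-V/def2-TZVP//B3LYP-D3(BJ)/def2-SVP in the gas phase, in electronic energy, above the complex of the two partners.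

Do N4-C5 and N9-C8 change together or one after the other? Along the path N9-C8 and N4-C5 change together. N4-C5 reaches half of its change at 59% of the stretch of the path in which the bonds change, and N9-C8 reaches half of its change at 58% of that stretch.

Now look once more at N4-C5 and N9-C8. Along the calculated path, once 99% of the stretch of the path in which the bonds change lies behind, the electronic energy at B3LYP-D3(BJ)/def2-SVP in the gas phase has come to 42.4 kcal/mol below the complex of the two partners; N4-C5 measures 1.45 Å (bond order 1.15), N9-C8 measures 1.40 Å (1.25). At 99% of that stretch the path is not yet at its end: the energy there lies 17.3 kcal/mol above the minimum at the product end of the path. The step as a whole comes out with a -59.7 kcal/mol reaction energy at B3LYP-D3(BJ)/def2-SVP in the gas phase, in electronic energy, between the minima at the two ends of the path.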